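How much does the barrier for moving a silyl group from nitrogen to oxygen change across eleven molecules that differ in a single group?

What happens in every member? Take the isopropyl member, `CC(C)OC(=O)N(C)[SiH3]`, as the model for the whole set: `CC(C)O[C:9](=[O:6])[N:1](C)[SiH3:4]>>CC(C)O/[C:9]([O:6][SiH3:4])=[N:1]\C`. Here N1 carries a methyl group and the silyl group, and it is also bonded to the carbonyl carbon C9. N1 and O6 are both bonded to C9, so Si4 moves between two neighbours of one carbon. The same four bonds are involved throughout, under the same labels. Si4-O6 forms and Si4-N1 breaks. N1-C9 rises to a double bond, and C9-O6 drops to a single bond. The product, `C/N=C(/O[SiH3])OC(C)C`, carries the silyl group on oxygen and keeps the methyl group on nitrogen. A single reactant goes to a single product, and no second molecule takes part.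

What differs from member to member? C9 bears a second oxygen, which has no label and belongs to none of the four changing bonds. The varied group hangs on that oxygen. Its attached carbon is two bonds from C9 and three bonds from N1 and from O6.

How do the members sort as drawn? The attached carbon gives the simplest handle, and it yields three groups. In the isopropyl member it bears two further carbons, and this is also the case in the cyclobutyl member, `CN([SiH3])C(=O)OC1CCC1`, and the cyclopropyl member, `CN([SiH3])C(=O)OC1CC1`. Those two rings hold four and three carbons. In the methyl member, `COC(=O)N(C)[SiH3]`, the attached carbon bears hydrogens alone. The remaining seven members have a methylene group on the oxygen, and they differ in what stands beyond it. The ethyl member, `CCOC(=O)N(C)[SiH3]`, has a methyl group there. The benzyl member, `CN([SiH3])C(=O)OCc1ccccc1`, has a ring of six carbons, and the (trimethylsilyl)methyl member, `CN([SiH3])C(=O)OC[Si](C)(C)C`, has a silicon atom. The methoxymethyl member, `COCOC(=O)N(C)[SiH3]`, and the acetoxymethyl member, `CC(=O)OCOC(=O)N(C)[SiH3]`, have a further oxygen. The cyanomethyl member, `CN([SiH3])C(=O)OCC#N`, has the cyano group, and the (methoxycarbonyl)methyl member, `COC(=O)COC(=O)N(C)[SiH3]`, has the ester group.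

How high is the climb in each of these? The level is ωB97M-V/def2-TZVP//B3LYP-D3(BJ)/def2-SVP in the gas phase and the energies are given in electronic energy, unless something else is named; a barrier is counted from the minimum at the reactant end of the path. For the open chain and the four-membered ring, the barrier in electronic energy above the minimum at the reactant end of the path at ωB97M-V/def2-TZVP//B3LYP-D3(BJ)/def2-SVP in the gas phase for the isopropyl member, 16.9 kcal/mol, and that for the cyclobutyl member, 17.0 kcal/mol, are about the same. For a ring of six carbons beyond the methylene group and for silicon there, the barrier in electronic energy above the minimum at the reactant end of the path at ωB97M-V/def2-TZVP//B3LYP-D3(BJ)/def2-SVP in the gas phase for the benzyl member, 17.4 kcal/mol, and that for the (trimethylsilyl)methyl member, 17.5 kcal/mol, are about the same. Turning to the acetoxy end and the plain methyl end, the barrier in electronic energy above the minimum at the reactant end of the path at ωB97M-V/def2-TZVP//B3LYP-D3(BJ)/def2-SVP in the gas phase for the acetoxymethyl member, 18.0 kcal/mol, and that for the methyl member, 17.6 kcal/mol, are about the same. With a methyl group or a methoxy group at the end of the chain, the barrier in electronic energy above the minimum at the reactant end of the path at ωB97M-V/def2-TZVP//B3LYP-D3(BJ)/def2-SVP in the gas phase for the ethyl member, 17.1 kcal/mol, and that for the methoxymethyl member, 17.4 kcal/mol, are about the same. For the ester group and the three-membered ring, the barrier in electronic energy above the minimum at the reactant end of the path at ωB97M-V/def2-TZVP//B3LYP-D3(BJ)/def2-SVP in the gas phase for the (methoxycarbonyl)methyl member, 18.0 kcal/mol, and that for the cyclopropyl member, 17.2 kcal/mol, are about the same. That leaves the cyano group: the highest barrier in electronic energy above the minimum at the reactant end of the path at ωB97M-V/def2-TZVP//B3LYP-D3(BJ)/def2-SVP in the gas phase in the series is 19.5 kcal/mol, for the cyanomethyl member. The whole set spans a range of 2.6 kcal/mol between the lowest and the highest value of the barrier in electronic energy above the minimum at the reactant end of the path at ωB97M-V/def2-TZVP//B3LYP-D3(BJ)/def2-SVP in the gas phase in the series.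

Does the reaction energy change from member to member along with the barrier? Back in the group with two further carbons, the open chain comes with a reaction energy of 11.7 kcal/mol in electronic energy between the minima at the two ends of the path at ωB97M-V/def2-TZVP//B3LYP-D3(BJ)/def2-SVP in the gas phase for the isopropyl member. With a ring on that carbon the calculation has a reaction energy of 11.4 kcal/mol in electronic energy between the minima at the two ends of the path at ωB97M-V/def2-TZVP//B3LYP-D3(BJ)/def2-SVP in the gas phase for the cyclobutyl member, and next to it a reaction energy of 10.9 kcal/mol in electronic energy between the minima at the two ends of the path at ωB97M-V/def2-TZVP//B3LYP-D3(BJ)/def2-SVP in the gas phase for the cyclopropyl member. The plain methyl end has a reaction energy of 11.8 kcal/mol in electronic energy between the minima at the two ends of the path at ωB97M-V/def2-TZVP//B3LYP-D3(BJ)/def2-SVP in the gas phase for the methyl member. Among the methylene members, silicon goes with a reaction energy of 12.4 kcal/mol in electronic energy between the minima at the two ends of the path at ωB97M-V/def2-TZVP//B3LYP-D3(BJ)/def2-SVP in the gas phase for the (trimethylsilyl)methyl member. The cyano group goes with a reaction energy of 11.6 kcal/mol in electronic energy between the minima at the two ends of the path at ωB97M-V/def2-TZVP//B3LYP-D3(BJ)/def2-SVP in the gas phase for the cyanomethyl member.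

Now to the saddle point itself. By bond order is meant the Wiberg bond order in the IAO basis, at B3LYP-D3(BJ)/def2-SVP. Where on the path does it stand in these molecules? In the calculation, the transition state is central in all eleven members. How far have the bonds to Si4 come there, member by member? On average the two forming and breaking bonds stand at 54% of their change in bond order at the transition state of the cyanomethyl member, and on average the two forming and breaking bonds stand at 56% of their change in bond order at the transition state of the ethyl member.

What are the distances around the moving silicon? The optimised saddle point of the cyano compound has 1.94 Å for Si4-O6 and 2.04 Å for Si4-N1 at the transition state of the cyanomethyl member. The open chain with two further carbons has 1.92 Å for Si4-O6 and 2.02 Å for Si4-N1 at the transition state of the isopropyl member.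

How evenly do the bonds change in these two? The computed values are a synchronicity of 0.90 at the transition state of the cyanomethyl member and a synchronicity of 0.89 at the transition state of the isopropyl member.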